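`c1ccc(CC[C@@:6]2([Cl:3])[N:9]=[N:7]2)cc1`

The reactant holds a three-membered ring of one carbon and two nitrogen atoms, and the two nitrogen atoms share a double bond. The ring carbon C6 bears the chlorine atom Cl3 and a two-carbon chain that ends in a phenyl ring, while N7 and N9 carry no further group. The step as drawn is `c1ccc(CC[C@@:6]2([Cl:3])[N:9]=[N:7]2)cc1>>c1ccc(CC[C:6][Cl:3])cc1.[N:9]#[N:7]`. As drawn, from left to right, this step is a loss of dinitrogen from a diazirine to a carbene. Two bonds break, C6-N9 and C6-N7, and the N9-N7 unit leaves as dinitrogen, with Cl3 and the chain still on C6.

How high is the saddle point between these two ends? And once a height is named, what kind of energy stands behind it? Does the figure move when zero-point energy, enthalpy, free energy, the low modes and the standard state come in, and in which direction?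

For the numbers that follow, the level is ωB97M-V/def2-TZVP//B3LYP-D3(BJ)/def2-SVP in the gas phase and the energies are given in electronic energy, unless something else is named; a barrier is counted from the reactant at its lowest located minimum. The starting point of the comparison is a barrier in electronic energy above the reactant at its lowest located minimum at ωB97M-V/def2-TZVP//B3LYP-D3(BJ)/def2-SVP in the gas phase that comes to 35.9 kcal/mol. With zero-point energy included, the step has a barrier in electronic energy with zero-point energy above the reactant at its lowest located minimum at ωB97M-V/def2-TZVP//B3LYP-D3(BJ)/def2-SVP in the gas phase that comes to 33.5 kcal/mol. Going from electronic energy to electronic energy with zero-point energy at B3LYP-D3(BJ)/def2-SVP in the gas phase lowers the barrier, counted from the reactant at its lowest located minimum, by 2.4 kcal/mol.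

The enthalpy of activation is the difference in enthalpy between the saddle point and the reactant at a given temperature, which takes in the electronic energy, the zero-point energy, the thermal energy of the populated levels and the pressure-volume term. For this step the calculation has a barrier in enthalpy above the reactant at its lowest located minimum at ωB97M-V/def2-TZVP//B3LYP-D3(BJ)/def2-SVP in the gas phase that comes to 33.9 kcal/mol. Put as a shift, going from electronic energy to enthalpy at B3LYP-D3(BJ)/def2-SVP in the gas phase lowers the barrier, counted from the reactant at its lowest located minimum, by 2.0 kcal/mol.

Free energy is the next kind, taken at the outset with harmonic vibrations, and the step there has a barrier in free energy (harmonic, 1 atm) above the reactant at its lowest located minimum at ωB97M-V/def2-TZVP//B3LYP-D3(BJ)/def2-SVP in the gas phase that comes to 33.1 kcal/mol. Going from electronic energy to free energy (harmonic, 1 atm) at B3LYP-D3(BJ)/def2-SVP in the gas phase lowers the barrier, counted from the reactant at its lowest located minimum, by 2.8 kcal/mol. A treatment of the low modes after Grimme gives a barrier in free energy (low modes after Grimme, 1 atm) above the reactant at its lowest located minimum at ωB97M-V/def2-TZVP//B3LYP-D3(BJ)/def2-SVP in the gas phase that comes to 33.2 kcal/mol. Going from electronic energy to free energy (low modes after Grimme, 1 atm) at B3LYP-D3(BJ)/def2-SVP in the gas phase lowers the barrier, counted from the reactant at its lowest located minimum, by 2.7 kcal/mol.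

The standard state remains as the final choice. With harmonic vibrations, the other standard state gives a barrier in free energy (harmonic, 1 M) above the reactant at its lowest located minimum at ωB97M-V/def2-TZVP//B3LYP-D3(BJ)/def2-SVP in the gas phase that comes to 33.1 kcal/mol. With the low modes after Grimme, the same standard state gives a barrier in free energy (low modes after Grimme, 1 M) above the reactant at its lowest located minimum at ωB97M-V/def2-TZVP//B3LYP-D3(BJ)/def2-SVP in the gas phase that comes to 33.2 kcal/mol.

Where does the step lead? The path shows a reaction energy in electronic energy between the minima at the two ends of the path at B3LYP-D3(BJ)/def2-SVP in the gas phase that comes to 12.1 kcal/mol. The step has a reaction energy in electronic energy between the minima at the two ends of the path at ωB97M-V/def2-TZVP//B3LYP-D3(BJ)/def2-SVP in the gas phase that comes to 6.7 kcal/mol.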